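`c1(ccccc1)[C@H]1C2(C(NC1)=O)CCN(CC2)[C:6]1(CCCCC1)[CH:7]1[CH2:1][CH2:4][CH2:2][CH2:5][CH2:3]1`

Across this step every bond stays as drawn, and the spiro lactam, the phenyl group, the piperidine ring and the second cyclohexane ring on C6 all keep their connections. The molecule is `c1(ccccc1)[C@H]1C2(C(NC1)=O)CCN(CC2)[C:6]1(CCCCC1)[CH:7]1[CH2:1][CH2:4][CH2:2][CH2:5][CH2:3]1`. The atoms that move form the labelled ring C7-C1-C4-C2-C5-C3, a cyclohexane ring joined to the rest through the C6-C7 bond. What happens here is a cyclohexane ring moving out of its chair. An answer begins at C7, the sole ring atom with a substituent, and at C6, which carries the piperidine nitrogen and the second cyclohexane ring. The source of the structures and energies is the neural network potential OrbMol v2.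

The forecaster began from ordinary cyclohexane, as the ring carries one substituent only, on C7. That substituent looked very large, for C6 is a fully substituted carbon, and the forecaster treated it as a heavy tertiary alkyl group. Even in the starting chair its three branches were taken to press on C1 and C3, leaving the start already somewhat strained. On leaving the chair, the forecaster reasoned, the ring could put its flattened torsions on the far side, around C4, C2 and C5, leaving C7 staggered and the large group clear of eclipsing. The twist-boat was thought able to seat C6 in a pseudo-equatorial position, easing some of the crowding. Both energies were accordingly placed at or slightly below those of the parent ring, with the end form dropping a little further than the barrier. The spiro lactam, the phenyl group and the piperidine were dismissed as spectators, good only for minor dispersion changes as the second ring folded against the moving ring.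

The potential was fitted to ωB97M-V/def2-TZVPD. The chair is the one in which C6 on C7 is equatorial. The two minima are a chair and a twist-boat. The total pucker of the ring is 0.58 Å in the chair, 0.59 Å at the top of the barrier and 0.80 Å in the twist-boat. Barriers start from the starting form, as gas-phase electronic energy. The step passes over a 10.9 kcal/mol barrier. The barrier belongs to one starting conformer. The end lies 4.9 kcal/mol above the start. The twist-boat then faces a return barrier of 6.0 kcal/mol. The step stops short of the opposite chair, which was not computed. The forecast can now be marked against these results. For the barrier the forecast stood at 10.2 kcal/mol, 0.7 kcal/mol too low. The forecast of 5.2 kcal/mol for end minus start came out 0.3 kcal/mol too high.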